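Which bonds have to be made and broken in `N#Cc1ccc(-c2ccc(-[c:8]3[n:3][s:6][c:1](=O)[o:7]3)o2)cc1>>N#Cc1ccc(-c2ccc([C:8]#[N+:3][S-:6])o2)cc1.O=[C:1]=[O:7]`?

The step drawn here, read from left to right, is a loss of carbon dioxide from a 1,3,4-oxathiazol-2-one to a nitrile sulfide.

Two bonds have to break, C8-O7 and S6-C1, and both lie in the same five-membered ring. Two others stay in place and change their order: C8-N3 and C1-O7. Let us read the reactant to see where those four bonds stand. Its five-membered ring runs C8, N3, S6, C1, O7 and back to C8. C8 stands between N3 and O7 and carries the substituent of the ring. N3 is bonded to C8 and S6 and bears nothing else, and S6 is bonded to N3 and C1 and bears nothing else. C1 stands between S6 and O7 and carries a carbonyl oxygen outside the ring. The substituent on C8 is a furan, attached through a carbon next to the furan oxygen. The other carbon next to that oxygen carries a benzene ring, and the cyano group stands on the benzene carbon para to the furan link. This chain of furan, benzene ring and cyano group appears unaltered on the right-hand side and holds none of the reacting atoms.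

With C8-O7 and S6-C1 cut, the five-membered ring is open and two molecules stand apart. One is carbon dioxide: C1-O7 rises to a double bond, and C1 now bears two double bonds to oxygen. The other is the nitrile sulfide: C8 bears the furan and a triple bond to N3, N3 carries a formal positive charge, and S6 stands at the end of the chain with a formal negative charge.

Both barriers are electronic energies in the gas phase, counted from the reactant at its lowest located minimum, on geometries from B3LYP-D3(BJ)/def2-SVP.

This step's barrier is 43.0 kcal/mol at M06-2X/def2-TZVP and 44.2 kcal/mol at ωB97M-V/def2-TZVP: it moves by +1.2 kcal/mol.

Over 170 steps of the class, computed alike, that change has a median of +1.1 kcal/mol; its middle eight tenths run from +0.7 kcal/mol to +1.2 kcal/mol: this step lies at the upper edge of that span.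

What to allow for on a next step of this class computed alike: 0.4 kcal/mol around the barrier at M06-2X/def2-TZVP with the class's median added, as in eight of ten or more of these steps.

On this step itself 43.0 kcal/mol with the median added gives 44.1 kcal/mol, 0.1 kcal/mol from the 44.2 kcal/mol at ωB97M-V/def2-TZVP: within that allowance; taken as it is, the barrier at M06-2X/def2-TZVP misses that at ωB97M-V/def2-TZVP by 1.2 kcal/mol; this step is one of the 170 steps counted.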